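How far along its path from reactant to product does the saddle point of this step lie, and where does that place it among steps of its kind?

Let us start at the reactant end of the path, before any bond has started to change, and read the reaction as drawn: `CO[C:3]1=[CH:4][C:9](=O)[C@@H:1]1CC#N>>CO/[C:3]([CH:4]=[C:9]=O)=[CH:1]/CC#N`. As drawn, from left to right, this step is an electrocyclic ring opening of a cyclobutenone to a vinylketene.

The reactant, `CO[C:3]1=[CH:4][C:9](=O)[C@@H:1]1CC#N`, is a ring of four carbon atoms, C3, C4, C9 and C1, with C1 bonded back to C3. C3 and C4 share the double bond of the ring. C9 is the carbonyl carbon, with a double bond to its oxygen and single bonds to C4 and C1. C1 is the one ring atom without a double bond, and it is drawn as a stereocentre.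

Now look at what each of these atoms carries. C3 bears a methoxy group, with the oxygen bonded directly to the ring. C4 bears a hydrogen. C1 bears a hydrogen and a cyanomethyl group, which is a methylene joined to a cyano group. C1 thus has C3 with its methoxy group on one side and the carbonyl carbon C9 on the other.

The product, `CO/[C:3]([CH:4]=[C:9]=O)=[CH:1]/CC#N`, is an open chain. It runs from the oxygen through C9 and C4 to C3, and on through C1 to the methylene and the cyano group. C9 holds double bonds to its oxygen and to C4, which is the ketene end of the chain. C3 holds its methoxy group and a double bond to C1. C1 holds its hydrogen and its cyanomethyl group.

Four bonds change between these two structures. C9-C1 breaks. C9-C4 rises to a double bond. C3-C1 rises to a double bond. C4-C3 drops to a single bond. Every group stays on the carbon that bore it in the reactant, and the change is confined to the bonds among the four ring carbons. Of the four, C9-C1 is the one to watch along the path.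

Counted from the minimum at the reactant end of the path, the energies are electronic, at B3LYP-D3(BJ)/def2-SVP in the gas phase; how far a bond has come is measured by the share made of its change in Wiberg bond order from end to end of the path. 27.2 kcal/mol is the barrier, +8.2 kcal/mol the reaction energy. The saddle point has C9-C1 at 2.19 Å (bond order 0.36). At the saddle point the breaking bond has come 62% of its way; its class, 632 steps computed alike, has a median of 59%, with eight of ten from 56% to 63%: this step lies at the upper edge of that span, within a point of its end. Of these steps the half with a reaction energy of -1.5 kcal/mol or under has its saddle points at a median of 58%, the other half at 60%: in this class the bonds have come less far at the saddle points of the steps with the lower reaction energies; this step is of the half with the higher reaction energies. Beside two other classes computed alike, from the most downhill on, each with its median reaction energy and the median of how far the bonds have come at its saddle points: an allylboration of an aldehyde, 67 steps: -36.4 kcal/mol, 38%; a retro-Diels-Alder loss of an alkene from a bicyclooctadiene to an arene, 43 steps: -10.3 kcal/mol, 50%; this step's class, 632 steps: -1.5 kcal/mol, 59%. Within 4 points of the median of this step's class: there lie eight of ten or more of its steps, and so much a next step of the class has to allow for; less far the lower that next step's reaction energy.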